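`CO/[CH:7]=[CH:2]\[CH:4]=[CH2:3].N#C[C:9]#[CH:5]`

Look at the ring of atoms in which the bonds change, and trace it with me: C3, C4, C2, C7, then C9 and C5, and back to C3. At the saddle point the reacting atoms form a ring of six atoms. Where do these atoms come from? Four of them belong to the diene `CO/[CH:7]=[CH:2]\[CH:4]=[CH2:3]`, which carries a methoxy group on C7. The other two belong to the alkyne `N#C[C:9]#[CH:5]`, which carries a cyano group on C9.

What has to happen for the product `CO[C@@H:7]1[CH:2]=[CH:4][CH2:3][CH:5]=[C:9]1C#N` to appear? You can read it from the drawings. C3-C5 forms and C7-C9 forms, so a ring closes. Inside the diene, C3-C4 drops to a single bond and C2-C7 drops to a single bond, while C4-C2 rises to a double bond. In the alkyne, the triple bond C5-C9 is drawn as a double bond in the product. Notice also which ends meet: the carbon with the methoxy group is joined to the carbon with the cyano group.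

Now for the energies. The saddle point and the minima on both sides were optimised at B3LYP-D3(BJ)/def2-SVP in the gas phase; every other level is a single point on those geometries. Keep the convention in mind: energies are given in electronic energy at B3LYP-D3(BJ)/def2-SVP in the gas phase, unless something else is named, and a barrier is counted from the separated molecules.

Here are the questions for you. How high is the climb to this saddle point? And what does the number do when you take another level?

Start with the shifts, and begin by keeping the name of the functional and changing the basis set: going from B3LYP-D3(BJ)/def2-SVP to B3LYP-D3(BJ)/6-31G(d)//B3LYP-D3(BJ)/def2-SVP, in electronic energy in the gas phase, lowers the barrier, counted from the separated molecules, by 1.4 kcal/mol. Next in line is a level with another name: going from B3LYP-D3(BJ)/def2-SVP to ωB97X-D/6-311+G(d,p)//B3LYP-D3(BJ)/def2-SVP, in electronic energy in the gas phase, raises the barrier, counted from the separated molecules, by 6.4 kcal/mol. What about its partner with the other basis set? There, going from B3LYP-D3(BJ)/def2-SVP to ωB97X-D/def2-TZVP//B3LYP-D3(BJ)/def2-SVP, in electronic energy in the gas phase, raises the barrier, counted from the separated molecules, by 7.5 kcal/mol. One level remains, and going from B3LYP-D3(BJ)/def2-SVP to ωB97M-V/def2-TZVP//B3LYP-D3(BJ)/def2-SVP, in electronic energy in the gas phase, raises the barrier, counted from the separated molecules, by 7.7 kcal/mol.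

Now the barriers themselves, in the same order. At the geometry's own level the calculation finds a barrier of 11.8 kcal/mol in electronic energy above the separated molecules at B3LYP-D3(BJ)/def2-SVP in the gas phase. With the second basis set you get a barrier of 10.4 kcal/mol in electronic energy above the separated molecules at B3LYP-D3(BJ)/6-31G(d)//B3LYP-D3(BJ)/def2-SVP in the gas phase. The third entry in your notes is a barrier of 18.2 kcal/mol in electronic energy above the separated molecules at ωB97X-D/6-311+G(d,p)//B3LYP-D3(BJ)/def2-SVP in the gas phase. Beside it write a barrier of 19.3 kcal/mol in electronic energy above the separated molecules at ωB97X-D/def2-TZVP//B3LYP-D3(BJ)/def2-SVP in the gas phase. The list of barriers closes with a barrier of 19.5 kcal/mol in electronic energy above the separated molecules at ωB97M-V/def2-TZVP//B3LYP-D3(BJ)/def2-SVP in the gas phase.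

And how does the product side stand against the two separate reactants? For the geometry's own level the computed value is a reaction energy of -62.0 kcal/mol in electronic energy between the separate, relaxed molecules of the two sides at B3LYP-D3(BJ)/def2-SVP in the gas phase. Then comes a reaction energy of -63.6 kcal/mol in electronic energy between the separate, relaxed molecules of the two sides at B3LYP-D3(BJ)/6-31G(d)//B3LYP-D3(BJ)/def2-SVP in the gas phase. The single point that comes next yields a reaction energy of -64.0 kcal/mol in electronic energy between the separate, relaxed molecules of the two sides at ωB97X-D/6-311+G(d,p)//B3LYP-D3(BJ)/def2-SVP in the gas phase. Its partner has a reaction energy of -63.0 kcal/mol in electronic energy between the separate, relaxed molecules of the two sides at ωB97X-D/def2-TZVP//B3LYP-D3(BJ)/def2-SVP in the gas phase. For the remaining level, note down a reaction energy of -63.6 kcal/mol in electronic energy between the separate, relaxed molecules of the two sides at ωB97M-V/def2-TZVP//B3LYP-D3(BJ)/def2-SVP in the gas phase.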